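The bonds to be made in `C[C:6](=[CH2:4])/[CH:1]=[CH:9]/C.CC(=O)[C:5]#[CH:8]>>CC(=O)[C:5]1=[CH:8][CH2:4][C:6](C)=[CH:1][C@@H:9]1C` are C4-C8 and C9-C5, and the bonds to be broken are pi bonds of the two reactants. The step drawn here, read from left to right, is a Diels-Alder reaction with an alkyne as the dienophile. Turning an acyl group about its bond to the alkyne carbon can give more than one saddle point, and only one of them is given here, so its barrier is not shown to be the lowest; in a check of twelve reactions of ester and ketone alkynes (b3lyp-d3bj with def2-svp, three starts each, one group turned) two or three were found, the next about as high as the lowest on ten. The left side holds two molecules. One is `[CH2:4]=[C:6](C)/[CH:1]=[CH:9]/C`, an open-chain conjugated diene. In it, C4 is a terminal methylene carbon doubly bonded to C6, C6 is singly bonded to C1, and C1 is doubly bonded to C9. C6 carries a methyl group, C9 carries another along with one hydrogen, and the C1-C9 double bond is drawn trans. The other is `[CH:8]#[C:5]C(C)=O`, a ketone whose acetyl group stands on C5 of a terminal alkyne; C8, the second alkyne carbon, carries one hydrogen. The right side holds one molecule, `CC(=O)[C:5]1=[CH:8][CH2:4][C:6](C)=[CH:1][C@@H:9]1C`, with a six-membered carbon ring running C5, C8, C4, C6, C1, C9. C4-C8 joins the methylene end of the diene to the hydrogen-bearing alkyne carbon, and C9-C5 joins the methyl-bearing end to the acetyl-bearing one. C4-C6 and C1-C9 drop to single bonds, C6-C1 rises to a double bond, and C8-C5 goes from triple to double. C9 is a stereocentre, drawn with one configuration. A reaction energy is the difference between the separate, relaxed molecules of the two sides; the energies are electronic, in the gas phase; one set of geometries, optimised at B3LYP-D3(BJ)/def2-SVP, serves both levels. The reaction energy of this step is -64.8 kcal/mol at M06-2X/def2-TZVP, -67.2 kcal/mol at ωB97M-V/def2-TZVP: the reaction energy shifts by -2.4 kcal/mol. Among the 393 steps counted for this class, shifts run from -4.7 kcal/mol to -2.4 kcal/mol in eight cases of ten, with a median of -3.6 kcal/mol; this step, not one of those counted, lies at the upper end of that span. For a further step of this class, take 3.6 kcal/mol off the value at M06-2X/def2-TZVP, and the result estimates that step's reaction energy at ωB97M-V/def2-TZVP, allowing 1.2 kcal/mol (how far that span reaches from its median); such a margin covers the move from one level to the other and says nothing of the error left at the second. Worked on this step, -64.8 kcal/mol less 3.6 kcal/mol makes -68.4 kcal/mol, where ωB97M-V/def2-TZVP gives -67.2 kcal/mol, 1.2 kcal/mol away, inside the margin; without the median shift the two values lie 2.4 kcal/mol apart.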